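I take the step as drawn: `n12nccc1NC(C)=C([C@H]2c1cc(Cl)c(cc1)Cl)c1n(c2c(n1)ccc[c:6]2[Cl:9])C.c1cc[c:7](cc1)[O-:5]>>c1cccc[c:7]1[O:5][c:6]1cccc2c1n(C)c(n2)C1=C(Nc2n(ncc2)[C@@H]1c1ccc(Cl)c(c1)Cl)C.[Cl-:9]`. The forecaster thought C6 poorly activated. It reasoned that no nitro or cyano group stood ortho or para to C6. It judged the fused imidazole ring only a modest electron sink. It reasoned that the pyridine-like nitrogen lay on the far side of the ring, and that the N-methyl nitrogen on the neighbouring carbon offset part of the ring's pull on electrons. It thought the conjugated substituent on the imidazole would help a little, but not enough to give a true addition intermediate.

I fix what is being asked. The step is an attack of an anionic nucleophile on a halogen-bearing aromatic carbon. In the substrate C6 carries Cl9. In the phenoxide O5 sits on C7. C6-O5 forms and C6-Cl9 breaks.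

Back to the forecaster's reasoning. It expected a single concerted displacement with no stable adduct. It judged the phenoxide a weak nucleophile, soft and delocalised. The forecaster reasoned that the gas phase would help the phenoxide. It expected the two partners to be strongly bound on the reactant side, and that binding should be partly given up at the transition state. It thought this would raise the barrier. The forecaster judged the barrier from all of these points. It reasoned that a step not strongly downhill should have a fairly central transition state. It expected C6-O5 to be well formed there, but longer than in the product. It expected C6-Cl9 to be stretched, since chloride should depart in concert with the attack.

That is the reasoning from the drawing. I write it down and turn to the energies. The zero is the two partners' complex, in gas-phase electronic energy. OrbMol v2 (a neural network potential) yielded the energies and geometries.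

The height comes first. The calculation puts the step at a 23.3 kcal/mol barrier. The blind forecast of 30.0 kcal/mol for the barrier ended up 6.7 kcal/mol too high. Next comes a reaction energy of -27.4 kcal/mol from the first minimum to the last, the products staying together as one complex. At this level and from this zero, the step is further downhill than the forecaster expected. One conformer and arrangement of the partners was followed, and a lower one is not ruled out.

Now the bonds themselves. Charges and Wiberg bond orders were taken from GFN2-xTB. The saddle point carries a bond order of 0.48 for C6-O5 in the transition structure, a bond order of 0.83 for C6-Cl9 and a bond order of 1.20 for C7-O5. I check the two partners next. The substrate has taken up electron density at the transition state, and the phenoxide has given up electron density at the transition state.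

I commit to the new bond now. The product has C6-O5 of length 1.39 Å in the path's last minimum. The optimised saddle point shows a C6-O5 distance of 1.79 Å at the saddle. The guess of 1.82 Å for C6-O5 ended up 0.03 Å too long.

One bond remains, the one to chlorine. The reactant has C6-Cl9 measuring 1.73 Å at the path's start. The computed saddle point has C6-Cl9 measuring 1.83 Å at the saddle. The forecast of 2.12 Å for C6-Cl9 was 0.29 Å too long. The potential was trained to match ωB97M-V in def2-TZVPD. The energy of the saddle point was lowered by three tenths of a kcal/mol, a shift fitted to DFT on similar steps.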